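`C#[C:1][C:8](=O)[NH:2][C:4](C)=O`

Which bonds have to be made and broken here, among C1, C8, N2 and C4? Read them off the reaction as drawn: `C#[C:1][C:8](=O)[NH:2][C:4](C)=O>>C#[C:1][C:4](C)=O.O=[C:8]=[NH:2]`. A class here gathers steps in which the same bonds change; in this step a carbon-carbon bond forms, a carbon-carbon bond breaks, a carbon-nitrogen bond breaks and a carbon-nitrogen single bond becomes a double bond; its fellow members are steps that start from one molecule, from two public data sets, recomputed here. In the steps of one class the same bonds change and the same ones share an atom; the members have at most 10 non-hydrogen atoms.

Take the bonds by their labels, then. C1-C8 breaks, N2-C4 breaks, C1-C4 forms as a new bond, and N2-C8 rises to a double bond. What are you looking at in the reactant? It is an imide: N2 carries one hydrogen and stands between two carbonyl carbons, C8 and C4. What sits on each of them? C8 bears its carbonyl oxygen and C1, the inner carbon of a terminal alkyne, and C4 bears its carbonyl oxygen and a methyl group. C1 is triply bonded to the end carbon of the alkyne, which carries a hydrogen. At the saddle point the reacting atoms C1, C8, N2 and C4 form a ring of four atoms. And what comes out? You get two molecules. One is `C#[C:1][C:4](C)=O`, a ketone in which C4 now bears C1 where it bore N2. The other is `[NH:2]=[C:8]=O`, isocyanic acid, in which C8 carries double bonds to N2 and to its oxygen.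

Electronic energies in the gas phase, barriers from the minimum at the reactant end of the path; both levels on geometries from B3LYP-D3(BJ)/def2-SVP. 72.9 kcal/mol at M06-2X/def2-TZVP, 71.6 kcal/mol at ωB97M-V/def2-TZVP: this step's barrier moves by -1.3 kcal/mol between the two. For that change the class's median is -0.3 kcal/mol over 162 steps computed alike; eight of ten lie between -1.4 kcal/mol and +1.0 kcal/mol; this step lies inside that span. A small median move, -0.3 kcal/mol: the allowance is what to mind; the barrier at ωB97M-V/def2-TZVP of a next step computed alike is estimated by its barrier at M06-2X/def2-TZVP with the class's median added, give or take 1.3 kcal/mol: eight of ten or more of the counted steps lay inside. This step itself: 72.9 kcal/mol at M06-2X/def2-TZVP against 71.6 kcal/mol at ωB97M-V/def2-TZVP, 1.3 kcal/mol apart; with the median added 72.6 kcal/mol, 1.0 kcal/mol apart: within the allowance. The 162 steps counted include this step.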